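Notes to self on the cycloaddition of `COC(=O)[CH:6]=[N+:2]=[N-:5]` with `COC[CH:9]=[CH2:3]`, giving `COC[C@@H:9]1[C@@H:6](C(=O)OC)[N:2]=[N:5][CH2:3]1`.

Bonds to be made: C6-C9 forms and N5-C3 forms. Nothing is cut outright. As drawn, C9-C3 drops to a single bond, C6-N2 drops to a single bond, and the link N2-N5 ends up as the double bond of the new ring. Bookkeeping of who carries what: C6 bears the methyl ester group, C9 bears the methoxymethyl group, C3 is the methylene end of the alkene, and N5 is the terminal nitrogen with the formal negative charge, next to the positively charged N2. The product ring has five members: C9, C6, N2, N5, C3. The reacting atoms form a ring of five atoms at the saddle point too, and the ester carbonyl group there is s-trans to the reacting C6-N2 double bond.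

Questions I want answered while walking along the path. Where in the stretch of bond change does the transition state lie? How far along is each of the two new bonds there? Is there any stop on the way, or one single pass? How high is the top?

Conventions, so that I do not mix things up when I reread this: by bond order is meant the Wiberg bond order in the IAO basis; and unless something else is named, an energy here is an electronic energy at B3LYP-D3(BJ)/def2-SVP in the gas phase, and a barrier is counted from the complex of the two partners.

Start at the reactant end and look at the two gaps across which the partners have to join, carbon to carbon on one side and nitrogen to carbon on the other: at 23% of the stretch of the path in which the bonds change the electronic energy at B3LYP-D3(BJ)/def2-SVP in the gas phase is 17.1 kcal/mol above the complex of the two partners, with C6-C9 at 2.42 Å (bond order 0.15), N5-C3 at 2.39 Å (0.15).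

Next thing to find is the top of the profile. According to the calculation, the transition state lies at 43% of the stretch of the path in which the bonds change, and judged by how far the bond changes have come, the transition state is early. In detail, at 43% of the stretch of the path in which the bonds change the electronic energy at B3LYP-D3(BJ)/def2-SVP in the gas phase is 21.1 kcal/mol above the complex of the two partners, with C6-C9 at 2.20 Å (bond order 0.36), N5-C3 at 2.20 Å (0.36). On the question of the two new bonds at that point, C6-C9 and N5-C3 are about equally far along at the transition state. The midpoints of the two bond changes are worth noting as well: C6-C9 is half changed at 52% of the stretch of the path in which the bonds change, and N5-C3 is half changed at 53% of that stretch.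

Then go past the top toward the product and look at the same two contacts again, now inside what is turning into the five-membered ring: at 77% of the stretch of the path in which the bonds change the electronic energy at B3LYP-D3(BJ)/def2-SVP in the gas phase is 4.6 kcal/mol above the complex of the two partners, with C6-C9 at 1.81 Å (bond order 0.80), N5-C3 at 1.86 Å (0.77).

On the matter of a stop along the way, the path has a single stage.

Last, the height of the climb. The path itself has a barrier of 21.1 kcal/mol in electronic energy above the complex of the two partners at B3LYP-D3(BJ)/def2-SVP in the gas phase. A single-point energy on the same geometries yields a barrier of 23.0 kcal/mol in electronic energy above the complex of the two partners at ωB97M-V/def2-TZVP//B3LYP-D3(BJ)/def2-SVP in the gas phase.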